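Note to self on this step, drawing in hand: `FC(F)(F)[c:6]1nc[cH:8][n:7][n:9]1.CC(=O)C(C)(C)[C:2]#[CH:3]>>CC(=O)C(C)(C)[c:2]1[cH:8]cn[c:6](C(F)(F)F)[cH:3]1.[N:7]#[N:9]`. The trifluoromethyl group sits on C6 of the triazine, and C6 stands between N9 and the unlabelled ring nitrogen. C8, the other reacting ring carbon, carries a hydrogen and is bonded to N7, and N7 is bonded to N9. The triazine ring has six atoms, three nitrogens and three carbons. The alkyne is terminal: C3 carries a hydrogen, and C2 carries a quaternary carbon with two methyl groups and an acetyl group on it.

The step drawn here, read from left to right, is a Diels-Alder reaction of a triazine or pyridazine with an alkyne in which dinitrogen leaves in the same kinetic step. From the saddle point the path followed at this level leads down to the aromatic ring and dinitrogen; at the bicyclic adduct's geometry, far below the saddle point, it crosses a nearly flat shelf, falling only a little, without stopping at a minimum: on this path cycloaddition and loss of dinitrogen are one step.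

Now the bonds, by label. The alkyne bridges the triazine ring across C6 and C8: C6-C3 forms and C8-C2 forms. C3, the hydrogen-bearing alkyne end, goes to the carbon with the trifluoromethyl group, and C2, the end with the quaternary carbon, goes to the ring carbon with the hydrogen. In the same step C6-N9 breaks and N7-C8 breaks, and N7 and N9 leave as dinitrogen. New in the product is a pyridine ring: C3 and C2 now stand in it between C6 and C8, C6 bears the trifluoromethyl group next to the ring nitrogen, C3 and C8 each bear a hydrogen, and C2 bears the quaternary carbon.

Barriers from the separated molecules, in electronic energy, in the gas phase, on geometries optimised at B3LYP-D3(BJ)/def2-SVP. This step's barrier reads 25.2 kcal/mol at B3LYP/def2-SVP and 13.4 kcal/mol at B3LYP-D3(BJ)/def2-SVP, a move by -11.8 kcal/mol. Computed alike, 296 steps of its class show a median move of -10.0 kcal/mol; eight of ten are found in the span from -11.9 kcal/mol to -8.5 kcal/mol: this step lies inside that span. What carries over to a next step computed alike is the barrier at B3LYP/def2-SVP plus the class's median, with an allowance of 1.9 kcal/mol, as an estimate of the barrier at B3LYP-D3(BJ)/def2-SVP: the sum lay that near in eight of ten or more of the steps counted. The bare distance between this step's two barriers is 11.8 kcal/mol; the class's median added gives a sum of 15.2 kcal/mol, 1.8 kcal/mol away: within the allowance. This step belongs to the 296 steps counted.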